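`COC[C@@H]1C[C@:1]2(C)[N:2]=[N:8][C@H:6]1[N:7]=[N:9]2>>COC[C@@H]1C[C:1](C)=[N:2][N:8]=[CH:6]1.[N:7]#[N:9]`

`C[C@@H]1C[C@:1]2(C)[N:2]=[N:8][C@H:6]1[N:7]=[N:9]2>>C[C@@H]1C[C:1](C)=[N:2][N:8]=[CH:6]1.[N:7]#[N:9]`

The two reactions drawn here belong to one class: read from left to right, each is a retro-Diels-Alder loss of dinitrogen from the bridged adduct of an azine and an alkene or allene.

The single change between the two structures is one substituent: the methoxymethyl member carries a methoxymethyl group on a ring carbon where the methyl member carries a methyl group. That ring carbon is bonded directly to C6: the varied group stands next to a reacting atom, on none itself. Each reactant is a bicycle with C1 and C6 as bridgeheads, joined by three bridges of two atoms each: N2 and N8, N9 and N7, and a two-carbon bridge made of the substituted carbon and a methylene group attached to C1. C1 also bears a methyl group in both members, and C6 a hydrogen. In both reactions, C1-N9 and N7-C6 break, and no bond forms between atoms not already joined. N9 and N7 leave as dinitrogen, drawn with a triple bond. In the remaining ring, C1-N2 rises to a double bond, C6-N8 rises to a double bond, and N8-N2 drops to a single bond. The other product is a six-membered ring of C1, N2, N8, C6, the substituted carbon and the methylene carbon, with the varied group still in place.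

Both kinds of energy are computed on one set of geometries, optimised at B3LYP-D3(BJ)/def2-SVP, with the harmonic frequencies from there; the barriers are given at B3LYP-D3(BJ)/def2-SVP, in the gas phase, all of them; the zero of both barriers is the reactant at its lowest located minimum; at 1.0 kcal/mol or less a gap counts as too close to call; zero-point-corrected means that the zero-point energy of the harmonic vibrations is added to the electronic energy.

The barriers in electronic energy are 10.8 kcal/mol for the methoxymethyl member and 9.9 kcal/mol for the methyl member; the gap, 0.9 kcal/mol, is too close to call.

In the zero-point-corrected energy, the methoxymethyl member has a barrier of 9.1 kcal/mol and the methyl member one of 8.0 kcal/mol, a gap of 1.1 kcal/mol with the methyl member as the lower.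

Going from electronic energy to the zero-point-corrected energy, the barrier of the methoxymethyl member moves by -1.7 kcal/mol, that of the methyl member by -1.9 kcal/mol; the gap, the methyl member's barrier less the methoxymethyl member's, goes from -0.9 kcal/mol to -1.1 kcal/mol: a move of 0.2 kcal/mol.

Taking the counted pairs of the class together, 416 pairs of 385 reactions, barriers move by 1.9 kcal/mol in the median, gaps by 0.1 kcal/mol, each taken without its sign; in eight of ten pairs the gap moves by 0.1 kcal/mol at most; the order that is called in electronic energy, in 71 pairs, stands in the zero-point-corrected energy in 59, is turned round in none and is too close to call in 12; the class's count takes in this pair too.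

Turning to a further pair of the class, the gap in electronic energy carries over to the zero-point-corrected energy as it is, within 0.1 kcal/mol in eight cases of ten; against a gap's 0.1 kcal/mol, a barrier's own median move is 1.9 kcal/mol: twice as much or more; how true the harmonic treatment is lies outside these numbers.

This pair's gap moves by 0.2 kcal/mol, beyond the allowance of 0.1 kcal/mol; too close to call in electronic energy, the pair's order is called in the zero-point-corrected energy: the methyl member has the lower barrier.

How often such an estimate holds was counted on some computed cases of the class; for further cases it may hold less often.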